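The allyl member: `C=CC[N+:6](=[CH2:4])[O-:3].N#C[C:9](C#N)=[CH2:2]>>C=CC[N:6]1[CH2:4][C:9](C#N)(C#N)[CH2:2][O:3]1`

The ethyl member: `CC[N+:6](=[CH2:4])[O-:3].N#C[C:9](C#N)=[CH2:2]>>CC[N:6]1[CH2:4][C:9](C#N)(C#N)[CH2:2][O:3]1`

Taken from left to right as drawn, each of the two reactions is a 1,3-dipolar cycloaddition of a nitrone to an alkene.

One group separates the two members: the allyl member carries an allyl group on N6 where the ethyl member carries an ethyl group. The left-hand side of each reaction holds two separate molecules. One is the nitrone, with N6 double-bonded to the methylene carbon C4 and single-bonded to O3; N6 bears a formal positive charge and O3 a formal negative one. The other is the alkene, with a double bond between its methylene carbon C2 and C9, and two cyano groups on C9. The right-hand side of each reaction holds one molecule, a five-membered ring running through N6, C4, C9, C2 and O3, with no formal charges. Two bonds are new on that side in both members, C4-C9 and O3-C2. C4-N6 drops to a single bond, and C9-C2 drops to a single bond. No pair of atoms bonded on the left-hand side is parted on the right-hand side. The changed group stands on N6 on both sides of each reaction, so it is attached directly to an atom whose bonds change.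

The same structures, those optimised at B3LYP-D3(BJ)/def2-SVP, are used at both levels; lower means more negative or less positive, and a lower member is named only where the two differ by more than 1.0 kcal/mol; one definition serves both members: right-hand side less left-hand side, taken between the separate, relaxed molecules of the two sides; what is compared throughout is the electronic reaction energy in the gas phase.

Taken at B3LYP-D3(BJ)/def2-SVP, the reaction energy is -27.3 kcal/mol in the allyl member's case and -26.1 kcal/mol in the ethyl member's; the allyl member's reaction energy is the lower of the two, by 1.2 kcal/mol.

The allyl member's reaction energy at B3LYP-D3(BJ)/def2-TZVP amounts to -21.2 kcal/mol, the ethyl member's to -20.2 kcal/mol; with a difference of 1.0 kcal/mol no lower member is named.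

Run the ethyl member's reaction forwards and the allyl member's backwards, on paper: the energy of that exchange is the ethyl member's reaction energy less the allyl member's.

On going from B3LYP-D3(BJ)/def2-SVP to B3LYP-D3(BJ)/def2-TZVP the reaction energy of the allyl member shifts by +6.1 kcal/mol, the one of the ethyl member by +5.9 kcal/mol; with its sign, the difference is +1.2 kcal/mol before and +1.0 kcal/mol after the change, 0.2 kcal/mol apart.

Within the class (542 counted pairs from 654 reactions), this change of level shifts a reaction energy by 7.4 kcal/mol and the difference within a pair by 0.6 kcal/mol, median sizes; in eight pairs out of ten the difference changes by at most 1.2 kcal/mol; a lower member can be named at B3LYP-D3(BJ)/def2-SVP in 389 pairs: at B3LYP-D3(BJ)/def2-TZVP the same member is lower in 358, the other in none, and the call is too close in 31; the pairs counted for the class include this pair.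

Looking ahead to the next pair of this class, no correction is applied: the difference at B3LYP-D3(BJ)/def2-SVP is taken over at B3LYP-D3(BJ)/def2-TZVP, and eight times out of ten that misses by 1.2 kcal/mol or less; the ranking is kept in 358 of 389 ranked pairs; for a single reaction energy the median shift is 7.4 kcal/mol: at least twice a difference's 0.6 kcal/mol; the accuracy of either level is not what these counts test.

In this pair the difference changes by 0.2 kcal/mol, within the rule's 1.2 kcal/mol; at B3LYP-D3(BJ)/def2-SVP the lower reaction energy belongs to the allyl member; at B3LYP-D3(BJ)/def2-TZVP the call is too close.

How often such an estimate holds was counted on some computed cases of the class; for further cases it may hold less often.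

With the geometries unchanged, a better level, ωB97M-V/def2-TZVP, gives reaction energies of -32.7 kcal/mol for the allyl member and -31.8 kcal/mol for the ethyl member.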